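I start from the drawing: `C/[N:7]=[CH:9]/[CH:4]=[CH:8]\[O:1][C:2](=O)c1ccco1>>C[N:7](/[CH:9]=[CH:4]\[CH:8]=[O:1])[C:2](=O)c1ccco1`. C2 bears the carbonyl oxygen and the furan ring, and it sits on O1. O1 stands on C8. C8 is double-bonded to C4, C4 is joined to C9, and C9 is double-bonded to N7. N7 carries the methyl group. So N7 and C2 lie at the two ends of one chain. N7-C2 forms and O1-C2 breaks. C9-C4 rises to a double bond, and C8-O1 rises to a double bond. N7-C9 drops to a single bond, and C4-C8 drops to a single bond.

The step drawn here, read from left to right, is a 1,5-shift of an acyl group from oxygen to nitrogen.

How high is the climb? The forecaster reasoned that the imine nitrogen was only a modest nucleophile. It thought the furan ring would deactivate the ester carbonyl somewhat. It also judged the oxygen a good leaving atom, and it expected the cyclic arrangement to cost little. The forecaster concluded that the climb would be typical of an uncatalysed acyl transfer. For the overall step, the forecaster argued that an amide should be worth more than an ester. It expected the new carbon-oxygen double bond and the conjugated product to add to that, so the step should run clearly downhill.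

Now I fix my convention: energies are given in electronic energy at ωB97M-V/def2-TZVP//B3LYP-D3(BJ)/def2-SVP in the gas phase, unless something else is named, and a barrier is counted from the reactant at its lowest located minimum. The calculation finds a barrier in electronic energy above the reactant at its lowest located minimum at ωB97M-V/def2-TZVP//B3LYP-D3(BJ)/def2-SVP in the gas phase that comes to 14.1 kcal/mol. The blind forecast of 29.0 kcal/mol for the barrier in electronic energy above the reactant at its lowest located minimum at ωB97M-V/def2-TZVP//B3LYP-D3(BJ)/def2-SVP in the gas phase came out 14.9 kcal/mol too high.

I go on through the kinds of energy, one at a time. With zero-point energy I have a barrier in electronic energy with zero-point energy above the reactant at its lowest located minimum at ωB97M-V/def2-TZVP//B3LYP-D3(BJ)/def2-SVP in the gas phase that comes to 13.8 kcal/mol. Enthalpy comes next, as a barrier in enthalpy above the reactant at its lowest located minimum at ωB97M-V/def2-TZVP//B3LYP-D3(BJ)/def2-SVP in the gas phase that comes to 13.1 kcal/mol.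

The free energy of activation is the free energy of the saddle point minus that of the reactant. Harmonic modes give a barrier in free energy (harmonic, 1 atm) above the reactant at its lowest located minimum at ωB97M-V/def2-TZVP//B3LYP-D3(BJ)/def2-SVP in the gas phase that comes to 15.6 kcal/mol. Treating the low modes after Grimme gives a barrier in free energy (low modes after Grimme, 1 atm) above the reactant at its lowest located minimum at ωB97M-V/def2-TZVP//B3LYP-D3(BJ)/def2-SVP in the gas phase that comes to 15.1 kcal/mol. The standard state is the last thing I vary. It leaves me with a barrier in free energy (harmonic, 1 M) above the reactant at its lowest located minimum at ωB97M-V/def2-TZVP//B3LYP-D3(BJ)/def2-SVP in the gas phase that comes to 15.6 kcal/mol, and with a barrier in free energy (low modes after Grimme, 1 M) above the reactant at its lowest located minimum at ωB97M-V/def2-TZVP//B3LYP-D3(BJ)/def2-SVP in the gas phase that comes to 15.1 kcal/mol.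

Where does the count start? The minimum at the reactant end of the path is a starting point of its own. From there I count a barrier in electronic energy above the minimum at the reactant end of the path at ωB97M-V/def2-TZVP//B3LYP-D3(BJ)/def2-SVP in the gas phase that comes to 9.1 kcal/mol.

Now I turn to where the step leads. The path ends with a -5.6 kcal/mol reaction energy in electronic energy between the minima at the two ends of the path at ωB97M-V/def2-TZVP//B3LYP-D3(BJ)/def2-SVP in the gas phase. I also note a -7.8 kcal/mol reaction energy in electronic energy between the minima at the two ends of the path at B3LYP-D3(BJ)/def2-SVP in the gas phase. I then record a -4.3 kcal/mol reaction energy in electronic energy between the separate, relaxed molecules of the two sides at ωB97M-V/def2-TZVP//B3LYP-D3(BJ)/def2-SVP in the gas phase. The blind forecast of -12.0 kcal/mol for the reaction energy in electronic energy between the separate, relaxed molecules of the two sides at ωB97M-V/def2-TZVP//B3LYP-D3(BJ)/def2-SVP in the gas phase came out 7.7 kcal/mol too low.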